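What can be known before any energy is mentioned? Start with the drawings. In `C=CC[N+:5](=[CH2:1])[O-:2]`, C1 carries two hydrogens and is double-bonded to N5. N5 bears the allyl group and a formal positive charge, and O2, bonded to N5, bears the formal negative charge. In `Fc1ccc([C:6]#[CH:8])cc1`, C8 carries one hydrogen, C6 carries the fluorophenyl ring, and the triple bond joins the two.

Which atoms have to meet? C1 and O2 must each find one carbon of that triple bond, and two pairings exist. The path named substituted carbon at oxygen is drawn as `C=CC[N+:5](=[CH2:1])[O-:2].Fc1ccc([C:6]#[CH:8])cc1>>C=CC[N:5]1[CH2:1][CH:8]=[C:6](c2ccc(F)cc2)[O:2]1`. On it, C1-C8 forms and O2-C6 forms. The path named substituted carbon at carbon is drawn as `C=CC[N+:5](=[CH2:1])[O-:2].Fc1ccc([C:6]#[CH:8])cc1>>C=CC[N:5]1[CH2:1][C:6](c2ccc(F)cc2)=[CH:8][O:2]1`. On this one, C1-C6 forms and O2-C8 forms. Each product holds a ring of five atoms, and C1-N5 drops to a single bond and C6-C8 to a double bond on both paths. The fluorophenyl ring stands on the carbon bound to O2 in `C=CC[N:5]1[CH2:1][CH:8]=[C:6](c2ccc(F)cc2)[O:2]1` and on the carbon bound to C1 in `C=CCN1CC(c2ccc(F)cc2)=CO1`.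

Can the drawings say anything about the barriers? From the structures one would expect orbital matching to choose between the two pairings. The forecaster reasoned, mistakenly, that the highest occupied orbital of the allyl-bearing molecule would be concentrated on C1, whereas in a nitrone such as this that orbital is largest on the oxygen. It reasoned that the accepting orbital of the alkyne would have its largest coefficient at C8. On those premises the forecaster reasoned that large would pair with large, and that O2 would then close onto C6. The forecaster argued that the ring on C6 would stabilise positive character developing at that carbon. On the rival pairing, it argued, the small coefficients would meet (a slip, since its own premises pair large with small there), and that stabilisation would be lost. The forecaster expected that the substituted carbon at oxygen path would have the lower barrier.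

The level is ωB97M-V/def2-TZVP//B3LYP-D3(BJ)/def2-SVP in the gas phase, the energies are given in electronic energy and a barrier is counted from the separated molecules, unless something else is named. The blind forecast that the substituted carbon at oxygen path would have the lower barrier does not hold: the barrier in electronic energy above the separated molecules at ωB97M-V/def2-TZVP//B3LYP-D3(BJ)/def2-SVP in the gas phase on the substituted carbon at carbon path, 12.9 kcal/mol, and that on the substituted carbon at oxygen path, 12.6 kcal/mol, are about the same.

What do the two saddle points look like, then? Each transition state has its reacting atoms in a ring of five atoms. Where C1 meets C8, the optimised structure has lengths of 2.15 Å for C1-C8 and 2.24 Å for O2-C6 at the transition state of the substituted carbon at oxygen path. Where C1 meets C6, it has lengths of 2.24 Å for C1-C6 and 2.06 Å for O2-C8 at the transition state of the substituted carbon at carbon path.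

A distance is still an indirect answer. How much bond actually stands at each contact? By bond order is meant the Wiberg bond order in the IAO basis, at B3LYP-D3(BJ)/def2-SVP. For the pairing of C1 with C8, C1-C8 has covered 36% of the way to its product bond order at the transition state of the substituted carbon at oxygen path, and O2-C6 has covered 24% of the way to its product bond order. For the pairing of C1 with C6, C1-C6 has covered 31% of the way to its product bond order at the transition state of the substituted carbon at carbon path, and O2-C8 has covered 31% of the way to its product bond order. Is there any sequence to speak of on that second path? C1-C6 and O2-C8 are about equally far along at the transition state of the substituted carbon at carbon path.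

Now the gap itself deserves a plain look. How wide is it? The barrier in electronic energy above the separated molecules at ωB97M-V/def2-TZVP//B3LYP-D3(BJ)/def2-SVP in the gas phase of the substituted carbon at oxygen path and that of the substituted carbon at carbon path lie 0.3 kcal/mol apart, which counts as about the same. The substituted carbon at oxygen path and the substituted carbon at carbon path lie too close to name a winner.

Where along the reaction do the two saddle points stand? The transition state is early in both paths.

What remains to be asked? The two products differ in where the fluorophenyl ring sits, and their energies can be set side by side. The reaction energy in electronic energy between the separate, relaxed molecules of the two sides at ωB97M-V/def2-TZVP//B3LYP-D3(BJ)/def2-SVP in the gas phase on the substituted carbon at carbon path, -50.5 kcal/mol, is higher than that on the substituted carbon at oxygen path, -52.4 kcal/mol.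

A sceptic will also ask about the method behind the geometries. What do the barriers look like there? The barrier in electronic energy above the separated molecules at B3LYP-D3(BJ)/def2-SVP in the gas phase on the substituted carbon at carbon path, 8.3 kcal/mol, is higher than that on the substituted carbon at oxygen path, 7.1 kcal/mol.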